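How far along its path does the saddle point of this step lie, and where does that stand among the steps of its class?

At the reactant end of the path every bond stands as drawn on the left of this reaction: `C[C@H:1]1[C:6](=[O:3])[CH2:9][CH:7]=[C:2]1c1cc(F)cc(F)c1>>C/[CH:1]=[C:2](/c1cc(F)cc(F)c1)[CH:7]=[CH2:9].[C-:6]#[O+:3]`. As drawn, from left to right, this step is a cheletropic loss of carbon monoxide from a cyclic ketone to a diene.

The reactant `C[C@H:1]1[C:6](=[O:3])[CH2:9][CH:7]=[C:2]1c1cc(F)cc(F)c1` is a cyclic ketone with a five-membered carbon ring that holds one carbon-carbon double bond. Going round it from the carbonyl group: C6 is the carbonyl carbon, double-bonded to O3 and joined to C1 and C9. C1 carries a hydrogen and a methyl group, and it is the one stereocentre of the molecule. C2, next to C1, carries a phenyl ring with fluorine at both meta positions and is double-bonded to C7. C7 carries one hydrogen and is joined to C9, a methylene group, which closes the ring at C6.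

The carbonyl carbon therefore stands between two different neighbours: C1 with its methyl group, next to the aryl-bearing C2, and the plain methylene C9. Two bonds break, C1-C6 and C9-C6, and both belong to the carbonyl carbon. No bond forms between separate atoms as drawn. With those two bonds broken, C6 and O3 leave as carbon monoxide `[C-:6]#[O+:3]`: the C6-O3 double bond of the ketone becomes a triple bond, drawn with a formal negative charge on C6 and a formal positive charge on O3.

The four carbons left behind rearrange their bonds. C1-C2 rises to a double bond, C7-C9 rises to a double bond, and C2-C7 drops to a single bond. The product `[CH2:9]=[CH:7]/[C:2](=[CH:1]\C)c1cc(F)cc(F)c1` is an open-chain diene with C1, C2, C7 and C9 in a row. The diene has no stereocentre; its C1-C2 double bond has a defined geometry as drawn, with the methyl group trans to the aryl group. Its two ends differ: C9 is a terminal methylene, and C1 carries the methyl group and one hydrogen. The aryl group stays on C2, an inner carbon of the diene.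

Energies are electronic, at B3LYP-D3(BJ)/def2-SVP in the gas phase, counted from the minimum at the reactant end of the path; how far a bond has come means the share made of its change in Wiberg bond order between the path's two ends. 57.5 kcal/mol is the barrier, +30.9 kcal/mol the reaction energy. At the saddle point C1-C6 measures 2.00 Å (bond order 0.46) and C9-C6 measures 2.29 Å (bond order 0.32). The 333 steps of its class, computed alike, have a median of 58% for how far the two breaking bonds have come at the saddle point, and eight of ten lie between 56% and 60%; here it is 60% on the mean: this step lies at the upper edge of that span, within a point of its end. Halved at the median of their reaction energies, +28.4 kcal/mol, these steps show a median of 57% at the saddle points of the less uphill half and of 58% in the other half: within a point of each other: in this class the two halves do not part; this step is of the more uphill half. Beside two other classes computed alike, from the most downhill on, each with its median reaction energy and the median of how far the bonds have come at its saddle points: 405 steps of the kind a 1,3-dipolar cycloaddition of a sulfine (a thiocarbonyl oxide) to an alkyne: -57.5 kcal/mol, 30%; 68 steps of the kind a [2+2] cycloaddition of two ketenes to a cyclobutane-1,3-dione: -27.8 kcal/mol, 39%; this step's own class, 333 steps: +28.4 kcal/mol, 58%. In this step's class the bonds have come within 2 points of the class's median in eight of ten or more of the steps: so much to allow for on a next step of the class. At the more reliable ωB97M-V/def2-TZVP the median reaction energy for the 1,3-dipolar cycloaddition of a sulfine to an alkyne would be about -50 kcal/mol in place of -57.5 kcal/mol.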